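`C1O[C@H:1]1[CH2:4][OH:8]`

On the ring carbon C1 sit one hydrogen, the ring oxygen, the ring methylene and the side-chain carbon C4; C4 bears two hydrogens and the hydroxyl oxygen O8, and O8 bears the hydroxyl hydrogen H8. The step as drawn is `C1O[C@H:1]1[CH2:4][OH:8]>>C1O[CH2:1]1.[O:8]=[CH2:4]`. What is called its class here: steps of two public data sets, computed anew, whose bonds form, break and change in order between the same elements and in the same pattern as this one's.

The reactant `[OH:8][CH2:4][C@H:1]1CO1` is glycidol: a three-membered ring of two carbons and one oxygen, with a hydroxymethyl arm on one ring carbon. That carbon, C1, is a stereocentre as drawn. All species are neutral and closed-shell as drawn, and the step has one molecule on the left, with no acid, base or metal beside it. The hydrogen H8 travels from oxygen to carbon within that one molecule.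

Four bonds change, all among C1, C4, O8 and H8. O8-H8 breaks, and the hydroxyl group gives up its hydrogen. C4-C1 breaks, and the arm comes away from the ring. C1-H8 forms, a new bond to the ring carbon. O8-C4 rises to a double bond. At the saddle point the reacting atoms C1, C4, O8 and H8 form a ring of four atoms. The ring oxygen and the ring methylene stand outside the list of changing bonds.

On the right there are two molecules. C1 now bears the former H8 where the arm stood, which gives the unsubstituted oxirane `C1[CH2:1]O1`, and C1 is no longer a stereocentre. C4 and O8 leave as formaldehyde `C=O`, with a new carbon-oxygen double bond.

The geometries come from B3LYP-D3(BJ)/def2-SVP; the barriers, electronic energies in the gas phase, count from the minimum at the reactant end of the path. 99.1 kcal/mol at M06-2X/def2-TZVP, 98.8 kcal/mol at ωB97M-V/def2-TZVP: this step's barrier moves by -0.3 kcal/mol between the two. Eight of ten of the 194 steps of its class computed alike show a move between -1.2 kcal/mol and 0.0 kcal/mol, with a median of -0.3 kcal/mol: this step lies inside that span. The class's median move, -0.3 kcal/mol, is small: what counts on a next step of this class computed alike is the allowance: the barrier at M06-2X/def2-TZVP with the median added came within 0.9 kcal/mol of the barrier at ωB97M-V/def2-TZVP in eight of ten or more of these steps. For this step too the sum came within the allowance: 98.8 kcal/mol, 0.0 kcal/mol from its barrier at ωB97M-V/def2-TZVP; taken as it is, the barrier at M06-2X/def2-TZVP misses that at ωB97M-V/def2-TZVP by 0.3 kcal/mol; this step is itself among the 194 steps counted.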